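The bonds to be made and broken in `[H]/N=[C:2](\[CH:9]=C)[CH2:7][C:1](=O)N=C>>N=[C:2]=[CH2:7].C=N[C:1](=O)[CH:9]=C` are three: C1-C9 forms, while C7-C1 and C2-C9 break. What is called its class here: steps of two public data sets, computed anew, whose bonds form, break and change in order between the same elements and in the same pattern as this one's. The reactant, `[H]/N=[C:2](\[CH:9]=C)[CH2:7][C:1](=O)N=C`, is a single open-chain molecule with a backbone of three carbons, C2, C7 and C1. C2 is an imine carbon: it carries a double bond to a nitrogen that bears one hydrogen, and its two carbon neighbours are C7 and C9. C9 is the inner carbon of a vinyl group, with one hydrogen and a double bond to a terminal methylene carbon. C7 is a methylene group with two hydrogens, and it joins C2 to C1. C1 is a carbonyl carbon: it carries the oxygen by a double bond and has a single bond to a second nitrogen, which is doubly bonded to a terminal methylene carbon of its own. Of the four reacting atoms, three lie in the backbone, and C9 stands on C2 as a branch. In this step the vinyl group leaves C2 and attaches through C9 to C1, and the backbone is cut at C7-C1. At the saddle point the reacting atoms form a ring of four atoms. C7-C2 rises to a double bond. One molecule gives two. The first is `[CH2:7]=[C:2]=N`, a ketenimine in which C2 now has double bonds to nitrogen and to C7. The second is `C=[CH:9][C:1](=O)N=C`, an acyl imine in which C1 now bears the vinyl group in place of C7. Counted from the minimum at the reactant end of the path: electronic energies, gas phase, geometries from B3LYP-D3(BJ)/def2-SVP throughout. Between M06-2X/def2-TZVP and ωB97M-V/def2-TZVP this step's barrier moves by +1.1 kcal/mol: from 83.7 kcal/mol to 84.8 kcal/mol. For that change the class's median is +0.6 kcal/mol over 413 steps computed alike; eight of ten lie between -0.9 kcal/mol and +1.7 kcal/mol; this step lies inside that span. In eight of ten or more of these steps the class's median, added to the barrier at M06-2X/def2-TZVP, gave the barrier at ωB97M-V/def2-TZVP to within 1.5 kcal/mol: on a next step of the class computed alike allow for that much. On this step itself 83.7 kcal/mol with the median added gives 84.3 kcal/mol, 0.5 kcal/mol from the 84.8 kcal/mol at ωB97M-V/def2-TZVP: within that allowance; with nothing added the two barriers lie 1.1 kcal/mol apart; this step is one of the 413 steps counted.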